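What can be read off the drawing before anything is computed? The starting structure `O=[C:6]1[CH2:8][CH:9]=[CH:1][C@H:2](c2ccccn2)[O:4]1` is a six-membered lactone. C6 carries the carbonyl oxygen and is bonded to the ring oxygen O4 on one side and to the methylene carbon C8 on the other. C8 is joined to C9, C9 is double-bonded to C1, and C1 is joined to C2. C2 closes the ring back to O4, and it carries a hydrogen and a pyridyl group. The pyridyl group therefore stands on a reacting atom, right beside the oxygen that has to part from it.

What has to happen to these atoms? The reaction `O=[C:6]1[CH2:8][CH:9]=[CH:1][C@H:2](c2ccccn2)[O:4]1>>O=[C:6]=[O:4].c1ccc(/[CH:2]=[CH:1]/[CH:9]=[CH2:8])nc1` breaks C8-C6 and C2-O4. O4-C6 rises to a double bond, and carbon dioxide leaves. C8-C9 and C1-C2 each rise to a double bond, and C9-C1 drops to a single bond.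

Where, then, is the fork? The bonds are the same on both paths, and the paths go by the name of their product. The E-alkene path ends at `[CH2:8]=[CH:9]/[CH:1]=[CH:2]/c1ccccn1`, and the Z-alkene path ends at `[CH2:8]=[CH:9]/[CH:1]=[CH:2]\c1ccccn1`. The Z-alkene path is drawn from `O=[C:6]1[CH2:8][CH:9]=[CH:1][C@@H:2](c2ccccn2)[O:4]1`, the mirror image of the starting structure above, but either enantiomer can take either path.

From the structures alone, one would expect everything to hang on where the pyridyl group is placed while the two bonds stretch. The forecaster pictured the pyridyl group on the E-alkene path turned outward and free to conjugate with the forming diene. On the Z-alkene path the group would have to turn inward and would end up cis to the C9 substituent. That position should bring it against the inward hydrogen on C8 and should push it out of the plane of the forming diene, at a loss of conjugation. The forecaster reasoned that both effects would raise the barrier on the Z-alkene path. The forecaster expected that the E-alkene path would have the lower barrier, and it guessed a definite size for the gap.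

What follows is electronic energy at ωB97M-V/def2-TZVP on geometries from B3LYP-D3(BJ)/def2-SVP in the gas phase wherever nothing else is named, with each barrier counted from the reactant at its lowest located minimum. On the order of the two barriers, the blind forecast that the E-alkene path would have the lower barrier holds: the barrier in electronic energy above the reactant at its lowest located minimum at ωB97M-V/def2-TZVP//B3LYP-D3(BJ)/def2-SVP in the gas phase on the Z-alkene path, 48.7 kcal/mol, is higher than that on the E-alkene path, 40.3 kcal/mol. The blind forecast of 3.0 kcal/mol for the gap by which the E-alkene path would lie below the other, both barriers taken in electronic energy above the reactant at its lowest located minimum at ωB97M-V/def2-TZVP//B3LYP-D3(BJ)/def2-SVP in the gas phase, came out 5.4 kcal/mol too small.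

How wide is the gap itself? The barrier in electronic energy above the reactant at its lowest located minimum at ωB97M-V/def2-TZVP//B3LYP-D3(BJ)/def2-SVP in the gas phase of the E-alkene path lies 8.4 kcal/mol below that of the Z-alkene path, and the E-alkene path is favoured over the Z-alkene path, of the paths computed.

A barrier height alone leaves open how the atoms move at the saddle point. What has to be known next is where each transition state lies between the lactone and the separated products, and how the two breaking bonds share the work. The charges are IAO charges and the bond orders are of Wiberg's kind, in the IAO basis, at B3LYP-D3(BJ)/def2-SVP. Where along the path do the saddle points lie? The transition state is central in both paths.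

Two bonds break on each path, C2-O4 and C8-C6, and a single figure for a path would hide any difference between them. Take the Z-alkene path to begin with. C2-O4 is further along than C8-C6 at the Z-alkene transition state. Now the E-alkene path, with the same two bonds. At the E-alkene transition state, C8-C6 is less advanced than C2-O4.

What do the two saddle points look like side by side, in the progress of the breaking bonds and in the charges on C8, C2, O4 and C6? The two paths are about the same in the mean share of their change in bond order that the two breaking bonds have made, the charge on C8, the charge on C2, the charge on O4, the charge on C6 and the synchronicity, all at the transition state.

The end points remain to be checked. Both paths end at carbon dioxide and a diene, and the two dienes differ at the C1-C2 double bond. How do the two reactions compare once the separate molecules have relaxed? The reaction energy in electronic energy between the separate, relaxed molecules of the two sides at ωB97M-V/def2-TZVP//B3LYP-D3(BJ)/def2-SVP in the gas phase on the Z-alkene path, 1.8 kcal/mol, is higher than that on the E-alkene path, -0.8 kcal/mol.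

One check is left. What do the same two saddle points show with the method that produced their geometries? The barrier in electronic energy above the reactant at its lowest located minimum at B3LYP-D3(BJ)/def2-SVP in the gas phase on the E-alkene path, 33.0 kcal/mol, is lower than that on the Z-alkene path, 40.1 kcal/mol.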